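Frontier orbitals come first, and I need names for the two molecules. Partner A is `[CH2:8]=[N+:1]=[N-:6]`, which bears N1, N6 and C8, and partner B is `CCS(=O)(=O)[C:4]#[N:9]`, which bears C4 and N9. Partner A has the HOMO of partner A at -6.1 eV at B3LYP-D3(BJ)/def2-SVP and the LUMO of partner A at -1.4 eV at B3LYP-D3(BJ)/def2-SVP. Partner B has the HOMO of partner B at -9.1 eV at B3LYP-D3(BJ)/def2-SVP and the LUMO of partner B at -1.2 eV at B3LYP-D3(BJ)/def2-SVP. I pair each filled orbital with the empty orbital of the other molecule. Which pairing has the narrower gap? The gap from the HOMO of partner B to the LUMO of partner A at B3LYP-D3(BJ)/def2-SVP, 7.7 eV, is larger than the gap from the HOMO of partner A to the LUMO of partner B at B3LYP-D3(BJ)/def2-SVP, 4.9 eV. I note that and turn to the structures.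

Here is the step as drawn: `[CH2:8]=[N+:1]=[N-:6].CCS(=O)(=O)[C:4]#[N:9]>>CCS(=O)(=O)[C:4]1=[N:9][N:6]=[N:1][CH2:8]1`.

As drawn, from left to right, this step is a 1,3-dipolar cycloaddition of a diazo compound to a nitrile.

I read the product now. It holds a ring of five atoms: C4, N9, N6, N1 and C8. Two bonds form, C8-C4 and N6-N9, and they close that ring. C8-C4 joins the carbon end of partner A to the carbon of partner B. N6-N9 joins the terminal nitrogen of partner A to the nitrogen of partner B. C4 and N9 are triply bonded in partner B and doubly bonded in the product. C8-N1 drops to a single bond. The ethylsulfonyl group sits on C4, and C8 carries two hydrogens.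

I write down what is open. Do the two new bonds grow in step? How far has each come at the saddle point? Which partner gives electrons? How high is the climb?

Charges are IAO charges and bond orders are Wiberg bond orders in the IAO basis, at B3LYP-D3(BJ)/def2-SVP.

I take the geometry now. The optimised saddle point has lengths of 1.98 Å for C8-C4 and 2.61 Å for N6-N9 at the transition state. The product has C8-C4 at 1.49 Å at the product end of the path and N6-N9 at 1.48 Å. Next, the bond orders. The bond order of C8-C4 at the transition state, 0.42, is larger than that of N6-N9, 0.17. C8-C4 has covered 40% of the way to its product bond order at the transition state, and N6-N9 has covered 16% of the way to its product bond order. Along the path C8-C4 changes before N6-N9. The bonds of the two partners stand at a bond order of 1.23 for C8-N1 at the transition state, a bond order of 2.54 for C4-N9 and a bond order of 2.44 for N1-N6.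

Where does this structure lie on the path? The saddle point is early, and the path runs in one stage. The structure has a single imaginary frequency of 392i cm-1, and C8-C4 makes up 91% of the stretching of the two forming bonds in the imaginary mode.

Now the electrons. Partner A has given up 0.30 e of charge at the transition state, and partner B has taken up 0.30 e of charge at the transition state.

That leaves the height. Energies are given in electronic energy at ωB97X-D/def2-TZVP//B3LYP-D3(BJ)/def2-SVP in the gas phase, unless something else is named, and a barrier is counted from the separated molecules. The step has a 6.5 kcal/mol barrier in electronic energy above the separated molecules at ωB97X-D/def2-TZVP//B3LYP-D3(BJ)/def2-SVP in the gas phase. Where does it end? It ends with a reaction energy in electronic energy between the separate, relaxed molecules of the two sides at ωB97X-D/def2-TZVP//B3LYP-D3(BJ)/def2-SVP in the gas phase that comes to -23.5 kcal/mol.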